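Start from the drawing, and trust nothing else yet: `CC/[CH:9]=[N+:3](/C)[CH2-:1].C[C:7](CC#N)=[CH2:6]>>CC[C@@H:9]1[N:3](C)[CH2:1][CH2:6][C@:7]1(C)CC#N`. On the left, N3 stands between C9 and C1, bears a methyl group and has the formal positive charge. C9 bears an ethyl group and one hydrogen. C1 is a methylene end with the formal negative charge. On the right, C7 carries a methyl group and a methylene arm that ends in the cyano group, and C6 is a bare methylene end. Of the four carbons, C1 and C6 bear only hydrogens, whereas C9 bears an ethyl group and C7 two carbon groups. As drawn, from left to right, this step is a 1,3-dipolar cycloaddition of an azomethine ylide to an alkene.

Now read the other side of the arrow. C9 is joined to C7, and C1 to C6, so C9-C7 forms and C1-C6 forms: two new bonds. C9-N3 drops to a single bond, and C7-C6 drops to a single bond. The ring in the drawn product has five members, one of them nitrogen. C9 keeps its ethyl group, C7 keeps its methyl group and the arm with the cyano group, and N3 keeps its methyl group.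

The drawing stops there; the rest has to come from the calculation, and first come its terms. The setting, unless another is named: electronic energy, B3LYP-D3(BJ)/def2-SVP, the gas phase, with a barrier measured from the complex of the two partners. By bond order is meant the Wiberg bond order in the IAO basis, by charge the IAO charge.

Take the pairs that the drawing joins: C9 with C7, C1 with C6. What separates them on the way up, and what is the energy there? 25% of the way along the stretch of the path in which the bonds change, the electronic energy at B3LYP-D3(BJ)/def2-SVP in the gas phase lies 4.4 kcal/mol above the complex of the two partners; C9-C7 measures 2.65 Å (bond order 0.15), C1-C6 measures 2.58 Å (0.18).

Where does the transition state lie? The transition state comes at 36% of the stretch of the path in which the bonds change. How far have the bond changes come there? Judged by how far the bond changes have come at the transition state, 25% on average (under 40% early, over 60% late), the transition state is early; the per cent of the stretch says where it lies on the way, which is another measure. Along the path the bonds change in one stage.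

Position is one claim and height another. How high is that transition state? The calculation finds a barrier that comes to 5.1 kcal/mol in electronic energy above the complex of the two partners at B3LYP-D3(BJ)/def2-SVP in the gas phase. Beside it stands a barrier that comes to 7.6 kcal/mol in electronic energy above the complex of the two partners at ωB97M-V/def2-TZVP//B3LYP-D3(BJ)/def2-SVP in the gas phase.

Back to C9 and C7, and to C1 and C6. What do C9-C7 and C1-C6 measure once the path is past the transition state? 98% of the way along the stretch of the path in which the bonds change, the electronic energy at B3LYP-D3(BJ)/def2-SVP in the gas phase lies 42.4 kcal/mol below the complex of the two partners; C9-C7 measures 1.76 Å (bond order 0.88), C1-C6 measures 1.59 Å (0.97). The point at 98% of that stretch is not the path's end: its energy stands 17.8 kcal/mol above the minimum at the product end of the path. The calculation gives a -60.2 kcal/mol reaction energy in electronic energy between the minima at the two ends of the path at B3LYP-D3(BJ)/def2-SVP in the gas phase.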